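Note to self, what sits at the reacting atoms in `C[C:7](=[CH2:4])[CH-:5][N+:9]#[C:3]c1ccccc1Cl>>C[C:7]1=[CH:5][N:9]=[C:3](c2ccccc2Cl)[CH2:4]1`: C3 carries an ortho-chlorophenyl group, C7 a methyl group, C5 one hydrogen, and C4 is a terminal methylene. The chlorine stands on the aryl ring carbon next to the one bonded to C3. As drawn, from left to right, this step is a 1,5-electrocyclisation of a C-vinyl nitrile ylide.

The left-hand molecule is an open chain running C4, C7, C5, N9, C3. Its formal charges stand on neighbouring atoms, negative on C5 and positive on N9. C3 is the aryl-bearing carbon of the triple bond, and C4 is the methylene end of the double bond. The right-hand molecule is a five-membered ring of four carbons and one nitrogen, and it carries no formal charges. C3-C4 is the new bond, and it joins the two ends of the chain, so the ring closes. No bond breaks. C7-C4 drops to a single bond, C5-C7 rises to a double bond, and the triple bond C3-N9 becomes a double bond. The formula is the same on both sides: one molecule on the left, one on the right, with no atom gained or lost.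

Both reaction energies are differences between the reactant and the product, each at its lowest located minimum, product side less reactant side; the class is one in which one molecule becomes another; everything here is at B3LYP-D3(BJ)/def2-SVP in the gas phase, the geometries and harmonic frequencies too; 298.15 K, every species an ideal gas at 1 atm. This step's reaction energy is -42.1 kcal/mol in electronic energy and -38.4 kcal/mol in free energy: a correction of +3.7 kcal/mol. This correction is made of +1.2 kcal/mol in zero-point energy and thermal enthalpy and +2.5 kcal/mol in the entropy term. Over all 14,077 computed steps in which one molecule becomes another, whatever their class, none larger than 26 non-hydrogen atoms, the middle one of the corrections is 0.0 kcal/mol; four in five stay between -1.7 kcal/mol and +2.8 kcal/mol; a step of an unknown class can go by its electronic reaction energy alone, give or take 2.8 kcal/mol. For the 99 steps counted in this class alone the correction has a median of +3.4 kcal/mol and spans +2.6 kcal/mol to +4.0 kcal/mol in four cases of five; the step told here stands inside that range. On a further step of the class the estimate of the reaction energy in free energy is its electronic reaction energy plus 3.4 kcal/mol, give or take 0.8 kcal/mol, that range's farthest reach from its median; a margin here is on the correction alone, not on the reaction energy's own accuracy. Worked on this step, the rule by the count of molecules keeps -42.1 kcal/mol; computed: -38.4 kcal/mol; 3.7 kcal/mol apart, outside the count's margin of 2.8 kcal/mol. The class's rule on this step: -42.1 kcal/mol plus 3.4 kcal/mol gives -38.7 kcal/mol, 0.3 kcal/mol from the computed -38.4 kcal/mol, inside the class's margin of 0.8 kcal/mol; on this step the class's rule is the closer of the two. B3LYP-D3(BJ)/def2-SVP puts this step's electronic reaction energy too high: on the same geometries ωB97M-V/def2-TZVP gives -50.1 kcal/mol.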